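I start with what the forecaster could see. It had the drawn structures, the list of bonds that change, the method and the medium. It had no number from the calculation.

The reactant is `C=[C:5]1[C:7](=O)[CH:2](C)[CH:3]1C`. It is a ring of four carbons. C7 carries the carbonyl oxygen. C5 carries the exocyclic methylene group. C2 and C3 each carry a methyl group. The products are `C/[CH:2]=[CH:3]/C` and `C=[C:5]=[C:7]=O`. So the ring splits into two fragments. C2-C7 breaks. C3-C5 breaks. C2 and C3 leave as the alkene, and C5 and C7 leave as the cumulene with the oxygen.

Now the forecast. The forecaster reasoned that the two breaking bonds are unequal partners. It reasoned that stretching C2-C7 would leave developing character on C7, where the oxygen and the neighbouring double bond could spread it out. It thought that stretching C3-C5 would load C5, a carbon that could not spread it. The forecaster expected C2-C7 to be the more stretched bond at the saddle point, and it expected C3-C5 to be only a little elongated there. On the energy, the forecaster judged the cumulene to be a costly product, so it expected the reaction to be uphill. From that it expected the transition state to lie toward the product side. The forecaster argued that two sigma bonds would have to be given up before the pi bonds could pay back, so the barrier should be large. It thought that the spreading at C7 would trim the barrier and that the uphill course would push it up again.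

I move on to the calculation. I take geometry as my opening question. The ring begins with C2-C7 at 1.54 Å at the reactant end of the path and C3-C5 at 1.53 Å. At the saddle point the calculation gives C2-C7 at 1.90 Å and C3-C5 at 2.42 Å at the transition state. I want bond orders next, and a convention for them: the charges are IAO charges and the bond orders are of Wiberg's kind, in the IAO basis, at B3LYP-D3(BJ)/def2-SVP. The calculation gives a C2-C7 bond order of 0.47 at the transition state and a C3-C5 bond order of 0.25. As for the sequence, along the path C2-C7 lags behind C3-C5. The shape of the path is my next question, and the path runs in one stage. The remaining two ring bonds show a C2-C3 bond order of 1.34 at the transition state and a C7-C5 bond order of 1.43.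

Now I need energies. One convention before them: what follows is electronic energy at M06-2X/def2-TZVP on geometries from B3LYP-D3(BJ)/def2-SVP in the gas phase wherever nothing else is named, with each barrier counted from the minimum at the reactant end of the path. The calculation gives a barrier of 62.3 kcal/mol in electronic energy above the minimum at the reactant end of the path at M06-2X/def2-TZVP//B3LYP-D3(BJ)/def2-SVP in the gas phase. For the whole step it gives a reaction energy of 39.6 kcal/mol in electronic energy between the minima at the two ends of the path at M06-2X/def2-TZVP//B3LYP-D3(BJ)/def2-SVP in the gas phase.

I go through the guesses one by one. On the bond next to the carbonyl carbon: the blind forecast of 2.25 Å for C2-C7 at the transition state came out 0.35 Å too long. On the bond next to the methylene-bearing carbon: the forecast of 1.82 Å for C3-C5 came out 0.60 Å too short. On the place of the saddle point along the path: the blind forecast that the transition state would be late holds: the saddle point is late. On the height of the climb: the blind forecast of 57.0 kcal/mol for the barrier in electronic energy above the minimum at the reactant end of the path at M06-2X/def2-TZVP//B3LYP-D3(BJ)/def2-SVP in the gas phase came out 5.3 kcal/mol too low.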